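The bonds to be made and broken are read off `CC(=O)c1ccc([N+:3](=[CH2:6])[C-:2](C#N)[C:4](C)=[O:5])cc1>>CC(=O)c1ccc([N:3]2[CH2:6][O:5][C:4](C)=[C:2]2C#N)cc1`. C6-O5 is the one new bond, and the drawing shows no bond between two atoms lost altogether. N3-C6 drops to a single bond, C4-O5 drops to a single bond, and C2-C4 rises to a double bond.

On the left, N3 carries a formal plus charge and C2 a formal minus charge; on the right, both are neutral. C2 bears the cyano group, C4 bears a methyl group, and N3 bears a benzene ring with an acetyl group in the para position. The new bond joins the methylene end, C6, to the oxygen O5, and a ring of five atoms closes: N3, C6, O5, C4 and C2. The step drawn here, read from left to right, is a ring closure of an acyl azomethine ylide to a 4-oxazoline.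

The saddle point of this closure and the minima on both sides were optimised at B3LYP-D3(BJ)/def2-SVP in gas phase. Two questions stay open. How high is the barrier at that level, and what is the reaction energy? And how far do these numbers differ at other levels, taken as single points on the same structures?

Unless the sentence names something else, read every energy as electronic energy at B3LYP-D3(BJ)/def2-SVP in the gas phase and every barrier as measured from the reactant at its lowest located minimum. Closing C6-O5 takes a barrier of 5.5 kcal/mol at B3LYP-D3(BJ)/def2-SVP in the gas phase, in electronic energy, above the reactant at its lowest located minimum. From one end of the step to the other, the calculation has a -10.7 kcal/mol reaction energy at B3LYP-D3(BJ)/def2-SVP in the gas phase, in electronic energy, between the reactant and the product, each at its lowest located minimum.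

What does the barrier come to when the functional changes and the basis set stays as it was? A single point on the same structures yields a barrier of 4.3 kcal/mol at PBE0-D3(BJ)/def2-SVP//B3LYP-D3(BJ)/def2-SVP in the gas phase, in electronic energy, above the reactant at its lowest located minimum. The two ends of the step then stand at a -15.5 kcal/mol reaction energy at PBE0-D3(BJ)/def2-SVP//B3LYP-D3(BJ)/def2-SVP in the gas phase, in electronic energy, between the reactant and the product, each at its lowest located minimum. From B3LYP-D3(BJ)/def2-SVP to PBE0-D3(BJ)/def2-SVP//B3LYP-D3(BJ)/def2-SVP the barrier, counted from the reactant at its lowest located minimum, falls by 1.2 kcal/mol; both barriers are in electronic energy in the gas phase.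

The third level changes the functional and the basis set at once. What is the barrier there? The single point carries a barrier of 5.3 kcal/mol at ωB97X-D/def2-TZVP//B3LYP-D3(BJ)/def2-SVP in the gas phase, in electronic energy, above the reactant at its lowest located minimum. For the step as a whole it has a -13.1 kcal/mol reaction energy at ωB97X-D/def2-TZVP//B3LYP-D3(BJ)/def2-SVP in the gas phase, in electronic energy, between the reactant and the product, each at its lowest located minimum. From B3LYP-D3(BJ)/def2-SVP to ωB97X-D/def2-TZVP//B3LYP-D3(BJ)/def2-SVP the barrier, counted from the reactant at its lowest located minimum, moves by 0.2 kcal/mol: the two values count as about the same; both barriers are in electronic energy in the gas phase.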